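Which bonds have to be made and which broken in `C[SiH:3](C)[O:4]/[CH:1]=[CH:7]\[CH:6]=[N:2]\c1ccccc1Cl>>C[SiH:3](C)[N:2](c1ccccc1Cl)/[CH:6]=[CH:7]\[CH:1]=[O:4]`, read from left to right?

N2-Si3 is the new bond on the product side, and O4-Si3 is the bond that is gone. The step drawn here, read from left to right, is a 1,5-shift of a silyl group from oxygen to nitrogen.

On the left stands an open chain, and the one ring in the molecule is the aromatic ring on nitrogen. The silicon atom Si3 carries two methyl groups and one hydrogen, and its fourth bond goes to O4. O4 is also bonded to C1. C1 carries one hydrogen and is joined by a double bond to C7. C7 carries one hydrogen and is joined by a single bond to C6. C6 carries one hydrogen and is joined by a double bond to N2. The reactant is thus a silyl ether of an enol and an imine in one molecule. The other partner of N2 is a phenyl ring with a chlorine on the carbon next to the one attached to N2. Across the double bond C7-C1, O4 and C6 are drawn cis; across the double bond N2-C6, C7 and the phenyl ring are drawn trans.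

On the right, N2 has three single bonds: to Si3, to C6 and to the chlorinated ring. N2-C6 drops to a single bond, and C6-C7 rises to a double bond, with N2 and C1 drawn cis across it. C7-C1 drops to a single bond, and C1-O4 rises to a double bond. O4 has C1 as its one partner, and the hydrogen on C1 completes an aldehyde.

Both levels are run on one set of geometries, from B3LYP-D3(BJ)/def2-SVP; the energies are electronic, in the gas phase; reaction energies are differences between the reactant and the product, each at its lowest located minimum. For this step the calculation gives a reaction energy of 1.2 kcal/mol at B3LYP-D3(BJ)/def2-SVP and of 3.2 kcal/mol at B3LYP-D3(BJ)/def2-TZVP: a shift of +2.0 kcal/mol. In this class, with 38 steps counted, the median shift is +1.5 kcal/mol and eight of ten fall between +1.1 kcal/mol and +2.2 kcal/mol; among those counted, this step lies inside that span. For a further step in this class, the reaction energy at B3LYP-D3(BJ)/def2-TZVP is estimated as the one at B3LYP-D3(BJ)/def2-SVP plus 1.5 kcal/mol; 0.7 kcal/mol is the margin, as far as that span reaches from the median; the margin is on the shift between the two levels alone, not on how accurate either level is. On this step: 1.2 kcal/mol plus 1.5 kcal/mol gives 2.7 kcal/mol; the value computed at B3LYP-D3(BJ)/def2-TZVP is 3.2 kcal/mol; the two values lie 0.5 kcal/mol apart, inside the margin; if the 1.5 kcal/mol is left out, the gap comes to 2.0 kcal/mol.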